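Which bonds have to be made and broken in `C[C:3]1=[N+:4]([O-:8])CCC1.C/[CH:5]=[CH:9]\CC#N>>C[C@@:3]12CCC[N:4]1[O:8][C@H:9](CC#N)[C@@H:5]2C`? Read the labels with me. C3-C5 is a new bond, and O8-C9 is a new bond. C3-N4 drops to a single bond, and C5-C9 drops to a single bond. What does that do to the formal charges? In the reactant, N4 carries the plus and O8 the minus; the product has neither charge. Now look at what surrounds the reacting atoms. C3 bears a methyl group and shares a five-membered ring with N4. On the other partner, C5 bears a methyl group and C9 a cyanomethyl group. In the product, C3, N4, O8, C9 and C5 make up a new five-membered ring.

As drawn, from left to right, this step is a 1,3-dipolar cycloaddition of a nitrone to an alkene.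

The saddle point and the minima on both sides were optimised at B3LYP-D3(BJ)/def2-SVP in gas phase, and the transition state has the endo shape, with methyl as the reference group. Every other level you will meet today is a single point on those geometries. So what are your open questions? How high is the barrier, how far does that number differ from level to level, and what becomes of the reaction energy?

Energies are given in electronic energy at B3LYP-D3(BJ)/def2-SVP in the gas phase and a barrier is counted from the separated molecules, unless something else is named. Start where the geometry was found: the calculation arrives at a 10.2 kcal/mol barrier above the separated molecules, in electronic energy at B3LYP-D3(BJ)/def2-SVP in the gas phase. Now take the single points one by one. The opening one gives a 23.0 kcal/mol barrier above the separated molecules, in electronic energy at B3LYP/6-31G(d)//B3LYP-D3(BJ)/def2-SVP in the gas phase. Next you have a 10.5 kcal/mol barrier above the separated molecules, in electronic energy at B3LYP-D3(BJ)/6-31G(d)//B3LYP-D3(BJ)/def2-SVP in the gas phase. The third brings you to a 16.8 kcal/mol barrier above the separated molecules, in electronic energy at B3LYP-D3(BJ)/def2-TZVP//B3LYP-D3(BJ)/def2-SVP in the gas phase. The final one comes out at a 14.4 kcal/mol barrier above the separated molecules, in electronic energy at M06-2X/6-311+G(d,p)//B3LYP-D3(BJ)/def2-SVP in the gas phase.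

And the product side? Your starting value is a -26.0 kcal/mol reaction energy between the separate, relaxed molecules of the two sides, in electronic energy at B3LYP-D3(BJ)/def2-SVP in the gas phase. In the same order as before, you then find a -15.7 kcal/mol reaction energy between the separate, relaxed molecules of the two sides, in electronic energy at B3LYP/6-31G(d)//B3LYP-D3(BJ)/def2-SVP in the gas phase. The second entry is a -27.2 kcal/mol reaction energy between the separate, relaxed molecules of the two sides, in electronic energy at B3LYP-D3(BJ)/6-31G(d)//B3LYP-D3(BJ)/def2-SVP in the gas phase. The third is a -18.2 kcal/mol reaction energy between the separate, relaxed molecules of the two sides, in electronic energy at B3LYP-D3(BJ)/def2-TZVP//B3LYP-D3(BJ)/def2-SVP in the gas phase. You close this round with a -31.8 kcal/mol reaction energy between the separate, relaxed molecules of the two sides, in electronic energy at M06-2X/6-311+G(d,p)//B3LYP-D3(BJ)/def2-SVP in the gas phase.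

How far does each barrier stand from the one at the geometry's own level? Go through the list once again. With B3LYP-D3(BJ)/def2-SVP as the reference, B3LYP/6-31G(d)//B3LYP-D3(BJ)/def2-SVP gives a barrier, counted from the separated molecules, that is 12.8 kcal/mol higher, in electronic energy in the gas phase. Turning to the second entry, with B3LYP-D3(BJ)/def2-SVP as the reference, B3LYP-D3(BJ)/6-31G(d)//B3LYP-D3(BJ)/def2-SVP moves the barrier, counted from the separated molecules, by no more than 0.3 kcal/mol, in electronic energy in the gas phase: the two values count as about the same. For the third, with B3LYP-D3(BJ)/def2-SVP as the reference, B3LYP-D3(BJ)/def2-TZVP//B3LYP-D3(BJ)/def2-SVP gives a barrier, counted from the separated molecules, that is 6.6 kcal/mol higher, in electronic energy in the gas phase. And for the final entry, with B3LYP-D3(BJ)/def2-SVP as the reference, M06-2X/6-311+G(d,p)//B3LYP-D3(BJ)/def2-SVP gives a barrier, counted from the separated molecules, that is 4.2 kcal/mol higher, in electronic energy in the gas phase.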